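`CC(=O)[C:4](C)=[N+:9]=[N-:3].c1cc([C:2]#[CH:1])ccn1>>CC(=O)[C@@:4]1(C)[N:9]=[N:3][CH:1]=[C:2]1c1ccncc1`

`CC(=O)[C:4](C)=[N+:9]=[N-:3].COC(=O)C[C:2]#[CH:1]>>COC(=O)C[C:2]1=[CH:1][N:3]=[N:9][C@:4]1(C)C(C)=O`

As drawn, from left to right, either reaction is a 1,3-dipolar cycloaddition of a diazo compound to an alkyne.

The single change between the two structures is the group on C2 of the alkyne: the 4-pyridyl member carries a pyridine ring there, joined through the ring carbon opposite the ring nitrogen, and the (methoxycarbonyl)methyl member carries a methylene group that bears a methyl ester. C2 is itself a reacting atom, one that gains a bond, and the changed group sits directly on it. The other alkyne carbon, C1, is a terminal carbon with one hydrogen. The diazo compound is the same in both members: C4 carries a methyl group and an acetyl group and is joined by a double bond to N9, which is joined to the terminal nitrogen N3; N9 has a formal positive charge and N3 a formal negative charge. Two bonds form, C4-C2 and N3-C1, and no bond breaks. C4-N9 drops to a single bond. C2-C1, a triple bond in the alkyne, is a double bond in the product. Each product is a five-membered ring of C4, N9, N3, C1 and C2, with a double bond between N9 and N3. C4 is a ring carbon with four single bonds, to N9, C2, its methyl group and its acetyl group.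

No structure is optimised anew for either level: the geometries are those of B3LYP-D3(BJ)/def2-SVP; gaps of 1.0 kcal/mol or less are left uncalled; both members' barriers are counted from the separated molecules; the kind of energy and the medium stay the same throughout: electronic energy, in the gas phase. At B3LYP-D3(BJ)/def2-SVP, the 4-pyridyl member has a barrier of 12.0 kcal/mol and the (methoxycarbonyl)methyl member one of 9.9 kcal/mol, a gap of 2.1 kcal/mol with the (methoxycarbonyl)methyl member as the lower. At ωB97M-V/def2-TZVP the barrier is 16.3 kcal/mol for the 4-pyridyl member and 14.5 kcal/mol for the (methoxycarbonyl)methyl member; the gap is 1.8 kcal/mol, and the lower barrier is the (methoxycarbonyl)methyl member's. The change from B3LYP-D3(BJ)/def2-SVP to ωB97M-V/def2-TZVP moves the 4-pyridyl member's barrier by +4.3 kcal/mol and the (methoxycarbonyl)methyl member's by +4.6 kcal/mol; the gap between the two, counted as the (methoxycarbonyl)methyl member's barrier less the 4-pyridyl member's, changes from -2.1 kcal/mol to -1.8 kcal/mol, by 0.3 kcal/mol. For the 407 pairs counted in this class, which 380 reactions make up, a gap moves by 0.4 kcal/mol in the median where a barrier moves by 3.6 kcal/mol (sizes alone), and by 1.1 kcal/mol or less in eight pairs of ten; of the 282 pairs whose gap is called at B3LYP-D3(BJ)/def2-SVP, the order at ωB97M-V/def2-TZVP is the same in 258, the reverse in 5 and too close to call in 19; the count takes in this pair too. Where a further pair of the class comes in, the gap at B3LYP-D3(BJ)/def2-SVP stands for the gap at ωB97M-V/def2-TZVP, give or take 1.1 kcal/mol in eight cases of ten; the barriers themselves move at least twice as far: 3.6 kcal/mol in the median against 0.4 kcal/mol; these numbers leave aside how near either level comes to the truth. With 0.3 kcal/mol, the move of this pair's gap lies within the allowance of 1.1 kcal/mol; and the order stands: the lower barrier is the (methoxycarbonyl)methyl member's at B3LYP-D3(BJ)/def2-SVP and at ωB97M-V/def2-TZVP.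

How often such an estimate holds was counted on some computed cases of the class; for further cases it may hold less often.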